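Take the structures as drawn: `C[N:9]=[N+:4]=[N-:2].N#CC[C:3]1=[CH:7]CCCC1>>C[N:9]1[N:4]=[N:2][C@H:7]2CCCC[C@@:3]12CC#N`. A methyl group sits on N9 at one end of the azide, N4 in the middle carries the formal positive charge, and N2 at the other end carries the formal negative one. In the alkene, C3 bears the cyanomethyl group and C7, its partner in the double bond, bears one hydrogen; both atoms belong to the six-membered ring. Two bonds form, N9-C3 and N2-C7. C3-C7 drops to a single bond, and so does N9-N4.

The step drawn here, read from left to right, is a 1,3-dipolar cycloaddition of an azide to an alkene.

The saddle point and the minima on both sides were optimised at B3LYP-D3(BJ)/def2-SVP, and every other level is a single point on those structures. At the saddle point, the reacting atoms form a ring of five atoms. How high is the barrier to reach it? Before any height is accepted, the level behind it has to be known. Unless something else is named, barriers are counted from the separated molecules and given in electronic energy, in the gas phase, at B3LYP-D3(BJ)/def2-SVP. The calculation arrives at a barrier that comes to 13.9 kcal/mol above the separated molecules, in electronic energy at B3LYP-D3(BJ)/def2-SVP in the gas phase. What stands there with another basis set on the same structures? Single points yield a barrier that comes to 19.0 kcal/mol above the separated molecules, in electronic energy at B3LYP-D3(BJ)/def2-TZVP//B3LYP-D3(BJ)/def2-SVP in the gas phase. And with another functional on that basis set? The answer is a barrier that comes to 23.0 kcal/mol above the separated molecules, in electronic energy at ωB97X-D/def2-TZVP//B3LYP-D3(BJ)/def2-SVP in the gas phase.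

The far end of the step needs the same scrutiny: what energy separates the two sides? The optimised minima carry a reaction energy that comes to -27.8 kcal/mol between the separate, relaxed molecules of the two sides, in electronic energy at B3LYP-D3(BJ)/def2-SVP in the gas phase. Single points on those minima yield a reaction energy that comes to -20.7 kcal/mol between the separate, relaxed molecules of the two sides, in electronic energy at B3LYP-D3(BJ)/def2-TZVP//B3LYP-D3(BJ)/def2-SVP in the gas phase. The remaining level brings a reaction energy that comes to -28.0 kcal/mol between the separate, relaxed molecules of the two sides, in electronic energy at ωB97X-D/def2-TZVP//B3LYP-D3(BJ)/def2-SVP in the gas phase.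

One question remains for the barrier: how many kilocalories separate each single point from the level that supplied the structures? With B3LYP-D3(BJ)/def2-SVP as the reference, B3LYP-D3(BJ)/def2-TZVP//B3LYP-D3(BJ)/def2-SVP gives a barrier, counted from the separated molecules, that is 5.1 kcal/mol higher, in electronic energy in the gas phase. Taking the remaining level in turn, with B3LYP-D3(BJ)/def2-SVP as the reference, ωB97X-D/def2-TZVP//B3LYP-D3(BJ)/def2-SVP gives a barrier, counted from the separated molecules, that is 9.1 kcal/mol higher, in electronic energy in the gas phase.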